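Which bonds change in the step below, how high is its barrier in two kinds of calculation, and what is to be allowed for on a next step of its class? In `C/[N:5]=[N+:7](\C)[N-:4]c1ccccc1`, N5 bears a methyl group, N7 bears a second methyl group and the formal positive charge, and N4 bears a phenyl group and the formal negative charge. N5 and N7 are joined by a double bond, N7 and N4 by a single bond, so N7 is the middle atom of a chain of three nitrogen atoms. In `CS[C:9]#[CH:1]`, a triple bond joins C9, which bears a methylthio group through its sulfur atom, to C1, which bears a hydrogen atom. The reaction as drawn is `C/[N:5]=[N+:7](\C)[N-:4]c1ccccc1.CS[C:9]#[CH:1]>>CS[C:9]1=[CH:1][N:5](C)[N:7](C)[N:4]1c1ccccc1`. The step drawn here, read from left to right, is a 1,3-dipolar cycloaddition of an azimine to an alkyne.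

Two bonds form, one at each end of the nitrogen chain. N5-C1 joins the nitrogen with the methyl group to the alkyne carbon with the hydrogen atom. N4-C9 joins the nitrogen with the phenyl group to the alkyne carbon with the methylthio group. N5-N7 drops to a single bond, and C1-C9 drops from a triple to a double bond. N7-N4 is drawn as a single bond on each side of the arrow. The product `CS[C:9]1=[CH:1][N:5](C)[N:7](C)[N:4]1c1ccccc1` has a new five-membered ring made up of N5, N7, N4, C9 and C1, and no atom in it carries a formal charge. C1 now bears its hydrogen atom and N5, while C9 bears the methylthio group and N4.

Counted from the separated molecules: electronic energies, gas phase, geometries from B3LYP-D3(BJ)/def2-SVP throughout. The barrier of this step: 16.0 kcal/mol at B3LYP/def2-SVP; 5.7 kcal/mol at B3LYP-D3(BJ)/def2-SVP; the move, -10.3 kcal/mol. For that change the class's median is -8.8 kcal/mol over 255 steps computed alike; eight of ten lie between -10.2 kcal/mol and -7.4 kcal/mol; this step lies under the lower end of that span. What to allow for on a next step of this class computed alike: 1.4 kcal/mol around the barrier at B3LYP/def2-SVP with the class's median added, as in eight of ten or more of these steps. On this step itself 16.0 kcal/mol with the median added gives 7.2 kcal/mol, 1.5 kcal/mol from the 5.7 kcal/mol at B3LYP-D3(BJ)/def2-SVP: outside that allowance.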